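Look at the board with me: `c1(c(=O)n2c(cc(C)cc2)[n:7]c1)NC(=O)N1CCN(CC1)c1ncccc1.[CH3:3][Br:8]>>C1CN(c2ncccc2)CCN1C(=O)Nc1c[n+:7](c2n(ccc(c2)C)c1=O)[CH3:3].[Br-:8]`. The forecaster reasoned that two neutral molecules would become an ion pair here. It reasoned that nothing around them would ease that separation of charge, which should make the step uphill. What about the attacking atom? The forecaster reasoned that the bridgehead nitrogen would push electron density towards N7, and that the ring carbonyl would withdraw some of it. It thought that the large framework would help spread the positive charge. It also expected the methyl group to reach N7 with little hindrance. How high, then? The forecaster assumed that the loss of translational and rotational freedom would come on top of the electronic barrier when two molecules combined. And the geometry? The forecaster pictured a late, ion-pair-like transition state. It expected the carbon-bromine bond to be well stretched and the new bond to N7 to be close to its final length.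

Now read the drawing for yourself. In the reactants N7 has two ring neighbours, and C3 is bonded to Br8. In the product N7 carries C3 and a formal positive charge, and Br8 stands alone as bromide. N7-C3 forms and C3-Br8 breaks. The change drawn is a substitution of halide by a pyridine-type ring nitrogen.

Both energies and geometries were computed with OrbMol v2 (a neural network potential). One convention before any height: numbers mean gas-phase free energy (298 K, 1 atm, low modes after Grimme), counted from the separated molecules, except where stated. How high is the climb? The calculation arrives at a 40.4 kcal/mol barrier. The blind guess of 30.0 kcal/mol for the barrier lay 10.4 kcal/mol too low. The path was traced from a single starting conformer.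

Now for the structure at the transition state. Charges and Wiberg bond orders were taken from GFN2-xTB. The computed structure has an angle N7-C3-Br8 of 178° at the saddle point. Take the carbon-bromine bond: the calculation sets C3-Br8 measuring 1.94 Å at the path's start against C3-Br8 measuring 2.50 Å at the saddle point. The forecast of 2.42 Å for C3-Br8 turned out 0.08 Å too short. How far has that bond changed? The saddle point has a bond order of 0.54 for C3-Br8.

Turn now to the new bond, which the saddle point gives a bond order of 0.40 for N7-C3. For comparison, the computation shows N7-C3 at 1.48 Å at the product end of the path. The saddle point itself has N7-C3 measuring 1.91 Å at the saddle. The forecast of 2.02 Å for N7-C3 lay 0.11 Å too long. The potential mimics ωB97M-V with def2-TZVPD.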